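Look at the drawing with me: `CO[C:1](=[CH2:7])[O:5][CH2:8][C:4]#[C:3]c1ccco1>>CO[C:1]([CH2:7][C:3](c1ccco1)=[C:4]=[CH2:8])=[O:5]`. What sits on the reacting atoms? C1 carries a methoxy group and O5, and it is double-bonded to the methylene carbon C7. O5 is joined to the methylene carbon C8, and C8 is joined to the alkyne carbon C4. C3, the other alkyne carbon, carries a furan ring.

Which bonds have to change? C7-C3 forms and O5-C8 breaks. C1-O5 rises to a double bond, C7-C1 drops to a single bond, C8-C4 rises to a double bond, and C4-C3 drops from a triple to a double bond. At the transition state the reacting atoms form a ring of six atoms. The step drawn here, read from left to right, is a propargyl Claisen-type [3,3]-sigmatropic rearrangement to an allene.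

So how high is the barrier of this step? And which number do you mean when you say "the barrier"? Which kind of energy do you count in, and does the answer move with the level or the medium?

Let us fix our terms: here the level is ωB97M-V/def2-TZVP//B3LYP-D3(BJ)/def2-SVP in the gas phase, energies are told in electronic energy and a barrier is measured from the reactant at its lowest located minimum, save where something else is named. On those terms the step faces a barrier of 25.9 kcal/mol at ωB97M-V/def2-TZVP//B3LYP-D3(BJ)/def2-SVP in the gas phase, in electronic energy, above the reactant at its lowest located minimum.

Now keep the structures and change the kind of energy. With zero-point energy included, you read a barrier of 24.2 kcal/mol at ωB97M-V/def2-TZVP//B3LYP-D3(BJ)/def2-SVP in the gas phase, in electronic energy with zero-point energy, above the reactant at its lowest located minimum. What about enthalpy? The step shows a barrier of 24.0 kcal/mol at ωB97M-V/def2-TZVP//B3LYP-D3(BJ)/def2-SVP in the gas phase, in enthalpy, above the reactant at its lowest located minimum. And free energy? Here the step shows a barrier of 25.2 kcal/mol at ωB97M-V/def2-TZVP//B3LYP-D3(BJ)/def2-SVP in the gas phase, in free energy (harmonic, 1 atm), above the reactant at its lowest located minimum.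

What do soft vibrations need? The treatment of low modes after Grimme places the entropy of each vibration between that of a harmonic oscillator and that of a free rotor, the softer the vibration the closer to the rotor, while zero-point energy and enthalpy stay harmonic. With that treatment you find a barrier of 24.6 kcal/mol at ωB97M-V/def2-TZVP//B3LYP-D3(BJ)/def2-SVP in the gas phase, in free energy (low modes after Grimme, 1 atm), above the reactant at its lowest located minimum.

Next comes the standard state. The harmonic treatment gives a barrier of 25.2 kcal/mol at ωB97M-V/def2-TZVP//B3LYP-D3(BJ)/def2-SVP in the gas phase, in free energy (harmonic, 1 M), above the reactant at its lowest located minimum. The treatment of low modes gives a barrier of 24.6 kcal/mol at ωB97M-V/def2-TZVP//B3LYP-D3(BJ)/def2-SVP in the gas phase, in free energy (low modes after Grimme, 1 M), above the reactant at its lowest located minimum.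

Now hold the geometries still and change the method. One set of structures, the saddle point and the minima on both sides as optimised at B3LYP-D3(BJ)/def2-SVP, gives a barrier in electronic energy above the reactant at its lowest located minimum in the gas phase of 21.7 kcal/mol at B3LYP-D3(BJ)/def2-SVP, 21.9 kcal/mol at B3LYP/6-31G(d), 26.3 kcal/mol at M06-2X/6-311+G(d,p), 22.7 kcal/mol at PBE0-D3(BJ)/def2-SVP and 25.9 kcal/mol at ωB97M-V/def2-TZVP. How do two of these compare with the level of the geometries themselves? With B3LYP-D3(BJ)/def2-SVP as the reference, B3LYP/6-31G(d)//B3LYP-D3(BJ)/def2-SVP moves the barrier, counted from the reactant at its lowest located minimum, by no more than 0.2 kcal/mol, in electronic energy in the gas phase: the two values count as about the same. With B3LYP-D3(BJ)/def2-SVP as the reference, M06-2X/6-311+G(d,p)//B3LYP-D3(BJ)/def2-SVP gives a barrier, counted from the reactant at its lowest located minimum, that is 4.6 kcal/mol higher, in electronic energy in the gas phase.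

Last comes the medium. Going from the gas phase to a conductor-like polarizable continuum model of toluene at B3LYP-D3(BJ)/def2-SVP, in electronic energy, moves the barrier, counted from the reactant at its lowest located minimum, by 0.1 kcal/mol: the two values count as about the same. Going from the gas phase to the SMD (solvation model based on density) continuum model of toluene at B3LYP-D3(BJ)/def2-SVP, in electronic energy, moves the barrier, counted from the reactant at its lowest located minimum, by 0.1 kcal/mol: the two values count as about the same. And the other solvent? Going from the gas phase to a conductor-like polarizable continuum model of acetonitrile at B3LYP-D3(BJ)/def2-SVP, in electronic energy, moves the barrier, counted from the reactant at its lowest located minimum, by 0.2 kcal/mol: the two values count as about the same. Going from the gas phase to the SMD (solvation model based on density) continuum model of acetonitrile at B3LYP-D3(BJ)/def2-SVP, in electronic energy, moves the barrier, counted from the reactant at its lowest located minimum, by 0.2 kcal/mol: the two values count as about the same.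

Where does the step end? It ends at the allene `[CH2:8]=[C:4]=[C:3]([CH2:7][C:1](=[O:5])OC)c1ccco1`, where C1 keeps its methoxy group and C3 keeps its furan ring. The step has a reaction energy of -42.0 kcal/mol at ωB97M-V/def2-TZVP//B3LYP-D3(BJ)/def2-SVP in the gas phase, in electronic energy, between the minima at the two ends of the path. It also has a reaction energy of -42.1 kcal/mol at B3LYP-D3(BJ)/def2-SVP in the gas phase, in electronic energy, between the minima at the two ends of the path.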